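What is drawn comes first: `Clc1ccc([CH:4]=[N+:1]=[N-:9])cc1.C[C:3]#[C:6]C=O>>C[C:3]1=[C:6](C=O)[C@@H:4](c2ccc(Cl)cc2)[N:1]=[N:9]1`. C4 carries one hydrogen and a para-chlorophenyl ring and is bonded to N1, and N9 is the terminal nitrogen. On the alkyne, C3 carries a methyl group and C6 carries a formyl group. Two bonds form, C4-C6 and N9-C3, and they close a ring of five atoms: C3, C6, C4, N1 and N9. In the product, C6-C3 is drawn double, C4-N1 single and N9-N1 double.

The step drawn here, read from left to right, is a 1,3-dipolar cycloaddition of a diazo compound to an alkyne.

What has to be known next? How high does this step climb, and what does "the barrier" mean when one saddle point can be quoted as several numbers? A number needs its terms: the level is ωB97M-V/def2-TZVP//B3LYP-D3(BJ)/def2-SVP in the gas phase, the energies are given in electronic energy and a barrier is counted from the separated molecules, unless something else is named. The calculation finds an 11.8 kcal/mol barrier above the separated molecules, in electronic energy at ωB97M-V/def2-TZVP//B3LYP-D3(BJ)/def2-SVP in the gas phase.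

Is that bare electronic figure the one to quote? With zero-point energy, the saddle point stands at a 13.0 kcal/mol barrier above the separated molecules, in electronic energy with zero-point energy at ωB97M-V/def2-TZVP//B3LYP-D3(BJ)/def2-SVP in the gas phase. Enthalpy brings a 12.4 kcal/mol barrier above the separated molecules, in enthalpy at ωB97M-V/def2-TZVP//B3LYP-D3(BJ)/def2-SVP in the gas phase. Free energy is the next thing to ask for, and here the saddle point stands at a 26.3 kcal/mol barrier above the separated molecules, in free energy (harmonic, 1 atm) at ωB97M-V/def2-TZVP//B3LYP-D3(BJ)/def2-SVP in the gas phase. What does the treatment of the low modes do to that figure? The answer is a 26.8 kcal/mol barrier above the separated molecules, in free energy (low modes after Grimme, 1 atm) at ωB97M-V/def2-TZVP//B3LYP-D3(BJ)/def2-SVP in the gas phase.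

One more choice remains open. The standard state of a free energy for dissolved species is the reference concentration at which each species is counted, in place of a reference pressure. The harmonic treatment on that reference brings a 24.4 kcal/mol barrier above the separated molecules, in free energy (harmonic, 1 M) at ωB97M-V/def2-TZVP//B3LYP-D3(BJ)/def2-SVP in the gas phase. The low-mode treatment on the same reference brings a 24.9 kcal/mol barrier above the separated molecules, in free energy (low modes after Grimme, 1 M) at ωB97M-V/def2-TZVP//B3LYP-D3(BJ)/def2-SVP in the gas phase.

Does the electronic barrier stay put when only the level changes, on the same geometries? The barrier in electronic energy above the separated molecules in the gas phase, always with the saddle point and the minima on both sides as optimised at B3LYP-D3(BJ)/def2-SVP, comes to 7.8 kcal/mol at B3LYP-D3(BJ)/def2-SVP, 10.0 kcal/mol at PBE0-D3(BJ)/def2-TZVP, 14.8 kcal/mol at ωB97X-D/def2-TZVP and 11.8 kcal/mol at ωB97M-V/def2-TZVP. Set against the level of the geometry, in electronic energy in the gas phase, the change from B3LYP-D3(BJ)/def2-SVP to PBE0-D3(BJ)/def2-TZVP//B3LYP-D3(BJ)/def2-SVP raises the barrier, counted from the separated molecules, by 2.2 kcal/mol. The second comparison runs the same way: in electronic energy in the gas phase, the change from B3LYP-D3(BJ)/def2-SVP to ωB97X-D/def2-TZVP//B3LYP-D3(BJ)/def2-SVP raises the barrier, counted from the separated molecules, by 7.0 kcal/mol.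

And what of a surrounding medium? At B3LYP-D3(BJ)/def2-SVP, in electronic energy, a conductor-like polarizable continuum model of toluene in place of the gas phase raises the barrier, counted from the separated molecules, by 1.9 kcal/mol, and at B3LYP-D3(BJ)/def2-SVP, in electronic energy, the SMD (solvation model based on density) continuum model of toluene in place of the gas phase raises the barrier, counted from the separated molecules, by 2.4 kcal/mol. Acetonitrile is the other medium to ask about: at B3LYP-D3(BJ)/def2-SVP, in electronic energy, a conductor-like polarizable continuum model of acetonitrile in place of the gas phase raises the barrier, counted from the separated molecules, by 3.6 kcal/mol, and at B3LYP-D3(BJ)/def2-SVP, in electronic energy, the SMD (solvation model based on density) continuum model of acetonitrile in place of the gas phase raises the barrier, counted from the separated molecules, by 3.7 kcal/mol.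

Where does the step lead? The path shows a reaction energy that comes to -43.1 kcal/mol between the minima at the two ends of the path, in electronic energy at B3LYP-D3(BJ)/def2-SVP in the gas phase. The step has a reaction energy that comes to -50.1 kcal/mol between the minima at the two ends of the path, in electronic energy at ωB97M-V/def2-TZVP//B3LYP-D3(BJ)/def2-SVP in the gas phase.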